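How high is the barrier of this boron shift, and which of its numbers counts as "the barrier"?

Let us begin with what sits where in `CC[C:2](=[O:7])[CH2:4][B:1](C)C>>CC[C:2]([O:7][B:1](C)C)=[CH2:4]`. On the left, B1 carries two methyl groups and is bonded to the methylene carbon C4. C4 is bonded to the carbonyl carbon C2, which also bears an ethyl group and the oxygen O7. On the right, B1 is bonded to O7, and C2 is joined to C4 by a double bond. So the B1-O7 bond forms and the B1-C4 bond breaks, while C2-O7 drops to a single bond and C4-C2 rises to a double bond. The step drawn here, read from left to right, is a 1,3-shift of boron from carbon to oxygen in an alpha-boryl ketone.

From the structures alone the forecaster reasoned that the new boron-oxygen bond would be far stronger than the lost boron-carbon bond. It expected lone-pair donation from oxygen into the empty orbital on boron to help further. It mistakenly took the swap of the carbonyl pi bond for a carbon-carbon pi bond to be roughly an even trade (the carbonyl pi bond is in fact considerably stronger), so it reasoned that the step should release a good deal of energy. For the climb the forecaster pictured a cyclic transition state through B1, C4, C2 and O7. It expected coordination of the carbonyl oxygen to boron to ease that climb, but the ring and the partly broken carbon-boron bond should still cost energy.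

Before any number we need a common ground: barriers are counted from the reactant at its lowest located minimum; unless something else is named they are given in electronic energy, in the gas phase, at ωB97M-V/def2-TZVP//B3LYP-D3(BJ)/def2-SVP. The calculation gives a 9.1 kcal/mol barrier in electronic energy above the reactant at its lowest located minimum at ωB97M-V/def2-TZVP//B3LYP-D3(BJ)/def2-SVP in the gas phase. The blind forecast of 12.0 kcal/mol for the barrier in electronic energy above the reactant at its lowest located minimum at ωB97M-V/def2-TZVP//B3LYP-D3(BJ)/def2-SVP in the gas phase was 2.9 kcal/mol too high.

From here we move through the kinds of energy. Zero-point energy comes next, and the step shows an 8.8 kcal/mol barrier in electronic energy with zero-point energy above the reactant at its lowest located minimum at ωB97M-V/def2-TZVP//B3LYP-D3(BJ)/def2-SVP in the gas phase. Enthalpy brings an 8.0 kcal/mol barrier in enthalpy above the reactant at its lowest located minimum at ωB97M-V/def2-TZVP//B3LYP-D3(BJ)/def2-SVP in the gas phase.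

The free energy of activation is the free-energy difference between the saddle point and the reactant, the quantity that enters the rate of the step. The same saddle point has a 10.6 kcal/mol barrier in free energy (harmonic, 1 atm) above the reactant at its lowest located minimum at ωB97M-V/def2-TZVP//B3LYP-D3(BJ)/def2-SVP in the gas phase. The treatment of the low modes and the choice of standard state bring a 9.9 kcal/mol barrier in free energy (low modes after Grimme, 1 M) above the reactant at its lowest located minimum at ωB97M-V/def2-TZVP//B3LYP-D3(BJ)/def2-SVP in the gas phase.

Now keep the structures and vary the method: the barrier in electronic energy above the reactant at its lowest located minimum in the gas phase, always with the saddle point and the minima on both sides as optimised at B3LYP-D3(BJ)/def2-SVP, comes to 10.8 kcal/mol at B3LYP-D3(BJ)/def2-SVP, 11.0 kcal/mol at B3LYP/6-31G(d), 13.0 kcal/mol at ωB97X-D/6-311+G(d,p), 11.6 kcal/mol at ωB97X-D/def2-TZVP and 9.1 kcal/mol at ωB97M-V/def2-TZVP.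

Last comes a continuum solvent: going from the gas phase to the SMD (solvation model based on density) continuum model of acetonitrile at B3LYP-D3(BJ)/def2-SVP, in electronic energy, moves the barrier, counted from the reactant at its lowest located minimum, by 0.4 kcal/mol, which counts as about the same.

Where does the step lead? The path ends with a reaction energy in electronic energy between the minima at the two ends of the path at ωB97M-V/def2-TZVP//B3LYP-D3(BJ)/def2-SVP in the gas phase that comes to -18.5 kcal/mol. The separate molecules show a reaction energy in electronic energy between the separate, relaxed molecules of the two sides at ωB97M-V/def2-TZVP//B3LYP-D3(BJ)/def2-SVP in the gas phase that comes to -16.6 kcal/mol. The blind forecast of -20.0 kcal/mol for the reaction energy in electronic energy between the separate, relaxed molecules of the two sides at ωB97M-V/def2-TZVP//B3LYP-D3(BJ)/def2-SVP in the gas phase was 3.4 kcal/mol too low.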